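Exam question: what is the barrier of this step, and how far does the quoted number depend on the level of theory and the medium?

The reacting carbons, with the groups they carry, stand in `[CH:8]#[N+:1][CH2-:6].COC[C:4]#[CH:2]>>COC[C:4]1=[CH:2][CH:8]=[N:1][CH2:6]1`. On the alkyne, C4 bears a methoxymethyl group and C2 bears one hydrogen. On the other partner, C8 bears one hydrogen and C6 is a methylene end. N1 stands between these two carbons and carries the formal positive charge, while C6 carries the formal negative charge. Two bonds form, C8-C2 and C6-C4. C2-C4 and N1-C8 are each drawn triple on the left and double on the right. The drawn product has a ring of five atoms.

The step drawn here, read from left to right, is a 1,3-dipolar cycloaddition of a nitrile ylide to an alkyne.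

The forecaster reasoned that a nitrile ylide was among the most reactive dipoles. It judged the unactivated alkyne a lesser partner, and it expected the filled orbital of the dipole to interact chiefly with the empty orbital of the alkyne. The forecaster thought the methoxymethyl group only weakly perturbing, so it expected a barrier somewhat above that of the bare ylide with acetylene. The forecaster reasoned that two strong sigma bonds would replace one pi bond of the alkyne and the weak delocalized bonding of the ylide. It expected a conjugated product ring and a strongly negative reaction energy.

The barrier is the number to settle now. Unless something else is named, barriers are counted from the separated molecules and given in electronic energy, in the gas phase, at ωB97M-V/def2-TZVP//B3LYP-D3(BJ)/def2-SVP. The calculation gives a barrier of 7.8 kcal/mol at ωB97M-V/def2-TZVP//B3LYP-D3(BJ)/def2-SVP in the gas phase, in electronic energy, above the separated molecules. The blind forecast of 7.0 kcal/mol for the barrier in electronic energy above the separated molecules at ωB97M-V/def2-TZVP//B3LYP-D3(BJ)/def2-SVP in the gas phase came out 0.8 kcal/mol too low, which counts as a hit.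

That figure is one of several for the same saddle point. One set of structures, the saddle point and the minima on both sides as optimised at B3LYP-D3(BJ)/def2-SVP, gives a barrier in electronic energy above the separated molecules in the gas phase of 5.4 kcal/mol at B3LYP-D3(BJ)/def2-SVP, 6.7 kcal/mol at B3LYP-D3(BJ)/def2-TZVP, 8.0 kcal/mol at ωB97X-D/6-311+G(d,p), 9.0 kcal/mol at ωB97X-D/def2-TZVP and 7.8 kcal/mol at ωB97M-V/def2-TZVP. Each of the others can be set against the level of the geometry itself. Taking the basis set alone, with B3LYP-D3(BJ)/def2-SVP as the reference, B3LYP-D3(BJ)/def2-TZVP//B3LYP-D3(BJ)/def2-SVP gives a barrier, counted from the separated molecules, that is 1.3 kcal/mol higher, in electronic energy in the gas phase. In the second comparison, with B3LYP-D3(BJ)/def2-SVP as the reference, ωB97X-D/6-311+G(d,p)//B3LYP-D3(BJ)/def2-SVP gives a barrier, counted from the separated molecules, that is 2.6 kcal/mol higher, in electronic energy in the gas phase. In the third, with B3LYP-D3(BJ)/def2-SVP as the reference, ωB97X-D/def2-TZVP//B3LYP-D3(BJ)/def2-SVP gives a barrier, counted from the separated molecules, that is 3.6 kcal/mol higher, in electronic energy in the gas phase.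

The medium comes next. At B3LYP-D3(BJ)/def2-SVP, in electronic energy, a conductor-like polarizable continuum model of acetonitrile in place of the gas phase raises the barrier, counted from the separated molecules, by 1.7 kcal/mol. Beside it, at B3LYP-D3(BJ)/def2-SVP, in electronic energy, the SMD (solvation model based on density) continuum model of acetonitrile in place of the gas phase raises the barrier, counted from the separated molecules, by 1.1 kcal/mol. For the other solvent, at B3LYP-D3(BJ)/def2-SVP, in electronic energy, a conductor-like polarizable continuum model of toluene in place of the gas phase moves the barrier, counted from the separated molecules, by 0.9 kcal/mol: the two values count as about the same. With its second model, at B3LYP-D3(BJ)/def2-SVP, in electronic energy, the SMD (solvation model based on density) continuum model of toluene in place of the gas phase moves the barrier, counted from the separated molecules, by 0.5 kcal/mol: the two values count as about the same.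

Where does the step lead? The step has a reaction energy of -96.6 kcal/mol at ωB97M-V/def2-TZVP//B3LYP-D3(BJ)/def2-SVP in the gas phase, in electronic energy, between the separate, relaxed molecules of the two sides. The blind forecast of -78.0 kcal/mol for the reaction energy in electronic energy between the separate, relaxed molecules of the two sides at ωB97M-V/def2-TZVP//B3LYP-D3(BJ)/def2-SVP in the gas phase came out 18.6 kcal/mol too high. The path has a reaction energy of -92.5 kcal/mol at ωB97M-V/def2-TZVP//B3LYP-D3(BJ)/def2-SVP in the gas phase, in electronic energy, between the minima at the two ends of the path. Last comes a reaction energy of -89.4 kcal/mol at B3LYP-D3(BJ)/def2-SVP in the gas phase, in electronic energy, between the minima at the two ends of the path.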